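In `COCc1cccc([C:7]#[N+:6][S-:5])c1.[CH:1]#[CH:3]>>COCc1cccc(-[c:7]2[n:6][s:5][cH:3][cH:1]2)c1`, the one group beyond hydrogen at a reacting atom is the benzene ring on C7, and that ring carries a methoxymethyl group meta to C7. As drawn, from left to right, this step is a 1,3-dipolar cycloaddition of a nitrile sulfide to an alkyne.

The nitrile sulfide `COCc1cccc([C:7]#[N+:6][S-:5])c1` is drawn as a chain of three atoms. C7 is joined to N6 by a triple bond, N6 carries the formal positive charge, and S5, bonded to N6 alone, carries the formal negative charge. C7 has two neighbours, N6 and a carbon of the benzene ring. The alkyne `[CH:1]#[CH:3]` has no substituent: C1 and C3 are joined by a triple bond, and each bears one hydrogen. C1 and C3 are alike as drawn, so one ring product can be drawn from this pair, whichever end meets C7.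

Two bonds form, one at each end of the chain: C7-C1 joins carbon to carbon, and S5-C3 joins sulfur to carbon. Nothing breaks as drawn. C7-N6 and C1-C3 are triple bonds on the left and ring bonds on the right. The nitrogen-sulfur bond stands on both sides.

The product `COCc1cccc(-[c:7]2[cH:1][cH:3][s:5][n:6]2)c1` holds a new five-membered ring of C7, N6, S5, C3 and C1, three atoms from the chain and two from the alkyne. C7 now bears the benzene ring, N6 and C1; S5 bears N6 and C3; C1 and C3 each keep their hydrogen. The formal charges on N6 and S5 are gone. The benzene ring and its methoxymethyl group take no part in these bond changes.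

The geometries come from B3LYP-D3(BJ)/def2-SVP; the barriers, electronic energies in the gas phase, count from the separated molecules. This step's barrier reads 12.2 kcal/mol at B3LYP/def2-SVP and 6.3 kcal/mol at B3LYP-D3(BJ)/def2-SVP, a move by -5.9 kcal/mol. Of its class 298 steps are computed alike: for them that move has a median of -8.1 kcal/mol, and eight of ten lie between -10.0 kcal/mol and -6.1 kcal/mol: this step lies over the upper end of that span. What to allow for on a next step of this class computed alike: 2.0 kcal/mol around the barrier at B3LYP/def2-SVP with the class's median added, as in eight of ten or more of these steps. Tried on this step: 4.1 kcal/mol expected, 6.3 kcal/mol found at B3LYP-D3(BJ)/def2-SVP: off by 2.2 kcal/mol, outside the allowance.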